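`C[C:8]1=[C:5](c2ccc(C#N)cc2)[CH2:4][O:2][S@:7](=O)[CH2:9]1`

Sultine notes, for later. The ring as drawn has six members: S7, O2, C4, C5, C8 and C9, with C9 joined back to S7. That makes one sulfur, one oxygen and four carbons in the ring. S7 carries a second oxygen outside the ring, C5 carries the cyanophenyl group and C8 a methyl group. C4 sits between C5 and O2, and C9 sits between C8 and S7, each as a methylene carbon. The ring double bond is C8-C5.

The step as drawn: `C[C:8]1=[C:5](c2ccc(C#N)cc2)[CH2:4][O:2][S@:7](=O)[CH2:9]1>>C[C:8]([C:5](c1ccc(C#N)cc1)=[CH2:4])=[CH2:9].O=[S:7]=[O:2]`. As drawn, from left to right, this step is a retro-hetero-Diels-Alder loss of sulfur dioxide from a sultine to a diene.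

Two bonds break: C9-S7 and C4-O2. Both are ring bonds, and each joins a methylene carbon to a ring heteroatom. Cut both and the ring falls into two fragments: a chain of four carbons, C9, C8, C5 and C4, and S7 with its two oxygens. Bond orders are Wiberg bond orders in the IAO basis and charges are IAO charges. In the drawn diene C8-C5 drops to a single bond, and C9-C8 and C5-C4 each rise to a double bond. O2-S7 rises to a double bond in the sulfur dioxide. The cyanophenyl group stays on C5 and the methyl group on C8, and the second oxygen stays on S7.

Now the path. Unless something else is named, an energy here is an electronic energy at B3LYP-D3(BJ)/def2-SVP in the gas phase, and a barrier is counted from the minimum at the reactant end of the path. How long are C9-S7 and C4-O2 on the way up? 24% into the stretch of the path in which the bonds change, the electronic energy at B3LYP-D3(BJ)/def2-SVP in the gas phase stands at 13.1 kcal/mol above the minimum at the reactant end of the path; C9-S7 is 2.11 Å long (bond order 0.60), C4-O2 is 1.77 Å long (0.63).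

Where does the transition state lie? The transition state lies at 40% of the stretch of the path in which the bonds change. How far have the two breaking bonds got at that point? The two breaking bonds have made 54% of their change in bond order at the transition state, on average: by that measure (under 40% early, over 60% late) it is central; where it lies on the way, in per cent of the stretch, is another measure. How high is the transition state? In the calculation the step comes with a 16.2 kcal/mol barrier in electronic energy above the minimum at the reactant end of the path at B3LYP-D3(BJ)/def2-SVP in the gas phase. Beside it stands a 20.6 kcal/mol barrier in electronic energy above the minimum at the reactant end of the path at ωB97M-V/def2-TZVP//B3LYP-D3(BJ)/def2-SVP in the gas phase. The path runs in one stage.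

On the other side of the transition state, C9-S7 and C4-O2 again. 77% into the stretch of the path in which the bonds change, the electronic energy at B3LYP-D3(BJ)/def2-SVP in the gas phase stands at 10.3 kcal/mol above the minimum at the reactant end of the path; C9-S7 is 2.52 Å long (bond order 0.18), C4-O2 is 2.43 Å long (0.09). At 77% of that stretch the path is not yet at its end: the energy there lies 4.4 kcal/mol above the minimum at the product end of the path. The calculation gives a 5.9 kcal/mol reaction energy in electronic energy between the minima at the two ends of the path at B3LYP-D3(BJ)/def2-SVP in the gas phase.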